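Question: for the ring closure `C/[C:2]([C:4]#[C:7]O)=[C:5](\C)O>>[H]/[O+]=[C-:7]\[C:4]1=[C:2](C)[C:5]1(C)O`, describe the bond changes and follow the computed path from the reactant end to the product end, giving the position and the height of the transition state.

The one bond that has to be made is C5-C4, which forms. No bond is broken outright. Four bonds are reordered. C7-C4 is drawn as a triple bond in the reactant and as a single bond in the product. C2-C4 rises to a double bond. C5-C2 drops to a single bond. The bond from C7 to its oxygen rises to a double bond.

Now the structures. The reactant `C/[C:5](O)=[C:2](\C)[C:4]#[C:7]O` is an open chain. C2 carries a methyl group and the alkyne carbon C4. C5 is doubly bonded to C2 and carries a methyl group and a hydroxyl group. C7 is the outer alkyne carbon and carries a hydroxyl group of its own. In the product `[H]/[O+]=[C-:7]\[C:4]1=[C:2](C)[C:5]1(C)O` the atoms C2, C4 and C5 make up a ring of three atoms. C5 has four single bonds there and keeps its methyl and hydroxyl groups. C7 stands outside the ring, drawn with a negative formal charge next to a positively charged oxygen. C4 and C5 are both bonded to C2 in the reactant, so the reacting atoms at the transition state form that same ring of three atoms.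

Four things are open. How does the separation of C4 and C5 go along the path? Where on the path does the transition state lie? Does the path run through one stage or through several? How high is the barrier?

Two conventions come before the numbers. For the bonding, by bond order is meant the Wiberg bond order in the IAO basis. For the energies, what follows is electronic energy at B3LYP-D3(BJ)/def2-SVP in the gas phase wherever nothing else is named, with each barrier counted from the minimum at the reactant end of the path.

The path is followed through the distance between C4 and C5, the two atoms that have to meet across C2. Near the reactant end of the changing stretch the calculation finds that at 6% of the stretch of the path in which the bonds change the electronic energy at B3LYP-D3(BJ)/def2-SVP in the gas phase is 43.1 kcal/mol above the minimum at the reactant end of the path, with C5-C4 at 2.27 Å (bond order 0.05).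

The same pair of atoms is looked at again around the middle of the stretch, with its length, its bond order and the energy. The calculation finds that at 51% of that stretch the energy is 54.8 kcal/mol, with C5-C4 at 2.03 Å (bond order 0.27). On the progress of this bond, C5-C4 reaches half of its change at 64% of the stretch of the path in which the bonds change.

Where is the top of the path? According to the calculation, the transition state comes at 71% of that stretch. Judged by how far the bond changes have come, the transition state is late. As to the number of stages, the path runs in one stage.

What remains is the height. The calculation gives a barrier of 57.2 kcal/mol in electronic energy above the minimum at the reactant end of the path at B3LYP-D3(BJ)/def2-SVP in the gas phase. A single-point energy on the same geometries gives a barrier of 59.3 kcal/mol in electronic energy above the minimum at the reactant end of the path at ωB97M-V/def2-TZVP//B3LYP-D3(BJ)/def2-SVP in the gas phase.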